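What happens when this azide meets this boron-bearing alkyne, and how high is the barrier on the way?

Let us take it slowly and begin at the reactant end of the path, where every bond still stands as drawn on the left of this scheme: `CS(=O)(=O)[N:6]=[N+:9]=[N-:3].COB(OC)[C:4]#[CH:8]>>COB(OC)[c:4]1[n:6](S(C)(=O)=O)[n:9][n:3][cH:8]1`

As drawn, from left to right, this step is a 1,3-dipolar cycloaddition of an azide to an alkyne.

Read the left side atom by atom. The azide is a chain of three nitrogens. N6 carries the sulfonyl group with its methyl, N9 stands in the middle with a formal positive charge, and N3 is the terminal atom with a formal negative charge. The alkyne is a pair of carbons joined by a triple bond. C4 carries the boron atom with its two methoxy groups, and C8 carries the hydrogen.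

Now read the right side in the same way. N6 is bonded to C4 there, and N3 is bonded to C8. Two bonds form, then: N6-C4 and N3-C8. The three nitrogens stay joined as the chain N6, N9, N3, and the carbons C4 and C8 stay joined to each other. The product as drawn holds a five-membered ring of three nitrogens and two carbons. The sulfonyl group and the boron group stand on neighbouring ring atoms, and the hydrogen stands on the ring carbon next to the boron-bearing one.

Two words on how we count. Here the level is B3LYP-D3(BJ)/def2-SVP in the gas phase, energies are told in electronic energy and a barrier is measured from the complex of the two partners, save where something else is named. Also, by bond order is meant the Wiberg bond order in the IAO basis.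

Now we walk along the path, with the atoms N6, C4, N3 and C8 in view. Where does the transition state lie? The transition state is reached at 31% of the stretch of the path in which the bonds change. Look at N6-C4 and N3-C8 at that place: 31% of the way along the stretch of the path in which the bonds change, the electronic energy at B3LYP-D3(BJ)/def2-SVP in the gas phase lies 18.8 kcal/mol above the complex of the two partners; N6-C4 measures 2.29 Å (bond order 0.23), N3-C8 measures 2.02 Å (0.39).

How high is the barrier there? The calculation gives a barrier that comes to 18.8 kcal/mol above the complex of the two partners, in electronic energy at B3LYP-D3(BJ)/def2-SVP in the gas phase. Beside it stands a barrier that comes to 24.1 kcal/mol above the complex of the two partners, in electronic energy at ωB97M-V/def2-TZVP//B3LYP-D3(BJ)/def2-SVP in the gas phase.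

How far has the change in bond order gone at the transition state? At the transition state the two forming bonds stand, on average, at 24% of their change in bond order; under 40% counts as early and over 60% as late, so it is early; the per cent of the stretch measures something else, the place on the way. The path has a single stage.

Go on along the path and look again at N6-C4 and N3-C8: 98% of the way along the stretch of the path in which the bonds change, the electronic energy at B3LYP-D3(BJ)/def2-SVP in the gas phase lies 37.8 kcal/mol below the complex of the two partners; N6-C4 measures 1.48 Å (bond order 1.11), N3-C8 measures 1.39 Å (1.28). The point at 98% of that stretch is not the path's end: its energy stands 17.0 kcal/mol above the minimum at the product end of the path. The step has a -54.8 kcal/mol reaction energy between the minima at the two ends of the path, in electronic energy at B3LYP-D3(BJ)/def2-SVP in the gas phase.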